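`CO[C:2]1=[CH:1][C:7](=O)[C@@H:3]1C[Si](C)(C)C`

A methoxy group sits on C2 and a trimethylsilylmethyl group on C3, C7 carries the carbonyl oxygen, and C1 bears only a hydrogen. These four carbons form the ring of the reactant, and the step is drawn as `CO[C:2]1=[CH:1][C:7](=O)[C@@H:3]1C[Si](C)(C)C>>CO/[C:2]([CH:1]=[C:7]=O)=[CH:3]\C[Si](C)(C)C`. Reading across the arrow, C7-C3 breaks and the ring opens; C7-C1 rises to a double bond, C2-C3 rises to a double bond, and C1-C2 drops to a single bond.

The step drawn here, read from left to right, is an electrocyclic ring opening of a cyclobutenone to a vinylketene.

The saddle point and the minima on both sides were optimised at B3LYP-D3(BJ)/def2-SVP, and every other level in this discussion is a single point on those geometries. Three questions stand open. How high does the saddle point lie above the reactant at each level? What energy separates the two sides of the step at each level? And how far does the barrier differ between each single point and the geometry's own level?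

Barriers are counted from the reactant at its lowest located minimum; unless something else is named they are given in electronic energy, in the gas phase, at B3LYP-D3(BJ)/def2-SVP. The reference number for this saddle point is a barrier of 22.9 kcal/mol in electronic energy above the reactant at its lowest located minimum at B3LYP-D3(BJ)/def2-SVP in the gas phase. The first single point yields a barrier of 23.4 kcal/mol in electronic energy above the reactant at its lowest located minimum at B3LYP-D3(BJ)/6-31G(d)//B3LYP-D3(BJ)/def2-SVP in the gas phase. The next three single points share a functional, and the first of them yields a barrier of 27.2 kcal/mol in electronic energy above the reactant at its lowest located minimum at M06-2X/6-31G(d)//B3LYP-D3(BJ)/def2-SVP in the gas phase. The second of them shows a barrier of 25.7 kcal/mol in electronic energy above the reactant at its lowest located minimum at M06-2X/6-311+G(d,p)//B3LYP-D3(BJ)/def2-SVP in the gas phase. The third shows a barrier of 25.7 kcal/mol in electronic energy above the reactant at its lowest located minimum at M06-2X/def2-TZVP//B3LYP-D3(BJ)/def2-SVP in the gas phase. A different functional enters with the last single point, which gives a barrier of 26.4 kcal/mol in electronic energy above the reactant at its lowest located minimum at ωB97M-V/def2-TZVP//B3LYP-D3(BJ)/def2-SVP in the gas phase.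

Now the two sides of the step, taken in the same order. The reference here is a reaction energy in electronic energy between the separate, relaxed molecules of the two sides at B3LYP-D3(BJ)/def2-SVP in the gas phase that comes to 5.2 kcal/mol. The first single point returns a reaction energy in electronic energy between the separate, relaxed molecules of the two sides at B3LYP-D3(BJ)/6-31G(d)//B3LYP-D3(BJ)/def2-SVP in the gas phase that comes to 6.2 kcal/mol. From the three that share a functional comes, to begin with, a reaction energy in electronic energy between the separate, relaxed molecules of the two sides at M06-2X/6-31G(d)//B3LYP-D3(BJ)/def2-SVP in the gas phase that comes to 7.6 kcal/mol. The second of them returns a reaction energy in electronic energy between the separate, relaxed molecules of the two sides at M06-2X/6-311+G(d,p)//B3LYP-D3(BJ)/def2-SVP in the gas phase that comes to 5.2 kcal/mol. The third returns a reaction energy in electronic energy between the separate, relaxed molecules of the two sides at M06-2X/def2-TZVP//B3LYP-D3(BJ)/def2-SVP in the gas phase that comes to 4.4 kcal/mol. The last single point gives a reaction energy in electronic energy between the separate, relaxed molecules of the two sides at ωB97M-V/def2-TZVP//B3LYP-D3(BJ)/def2-SVP in the gas phase that comes to 6.8 kcal/mol.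

There remains the distance of each single point from the reference barrier, again in the same order. For the first single point, set against B3LYP-D3(BJ)/def2-SVP, B3LYP-D3(BJ)/6-31G(d)//B3LYP-D3(BJ)/def2-SVP moves the barrier, counted from the reactant at its lowest located minimum, by 0.4 kcal/mol, which counts as about the same, both in electronic energy in the gas phase. In the next one, set against B3LYP-D3(BJ)/def2-SVP, M06-2X/6-31G(d)//B3LYP-D3(BJ)/def2-SVP raises the barrier, counted from the reactant at its lowest located minimum, by 4.3 kcal/mol, both in electronic energy in the gas phase. With the one after it, set against B3LYP-D3(BJ)/def2-SVP, M06-2X/6-311+G(d,p)//B3LYP-D3(BJ)/def2-SVP raises the barrier, counted from the reactant at its lowest located minimum, by 2.8 kcal/mol, both in electronic energy in the gas phase. For the third of that series, set against B3LYP-D3(BJ)/def2-SVP, M06-2X/def2-TZVP//B3LYP-D3(BJ)/def2-SVP raises the barrier, counted from the reactant at its lowest located minimum, by 2.7 kcal/mol, both in electronic energy in the gas phase. Last comes the remaining single point, where set against B3LYP-D3(BJ)/def2-SVP, ωB97M-V/def2-TZVP//B3LYP-D3(BJ)/def2-SVP raises the barrier, counted from the reactant at its lowest located minimum, by 3.5 kcal/mol, both in electronic energy in the gas phase.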